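In `[H]/N=[C:5](/[CH:9]=[N:7]\[H])[N:3](C)N>>C[N:3](N)[NH:7][CH:9]=[C:5]=N` a methyl group and an amino group sit on N3, and C5 carries an imine nitrogen with one hydrogen. A nitrogen-nitrogen bond forms, a carbon-nitrogen bond breaks, a carbon-carbon single bond becomes a double bond and a carbon-nitrogen double bond becomes a single bond: this pattern the step shares with the other members of its class, steps that start from one molecule, all from a public data set, all recomputed alike. Of a structure only the changing bonds, and which of them have an atom in common, decide on membership; 9 non-hydrogen atoms is the largest member's size. The reactant is an open-chain amidine in which N3, the hydrazine nitrogen, is joined to C5 by a single bond. C5 has three neighbours: N3, its imine nitrogen through a double bond, and C9 through a single bond. C9 bears one hydrogen and is double-bonded to N7, the nitrogen of a further imine, and N7 bears one hydrogen. In the step, N3-C5 breaks and N3-N7 forms, so N3 changes its partner from carbon to nitrogen. C5-C9 rises to a double bond, and C9-N7 drops to a single bond. At the saddle point the reacting atoms N3, C5, C9 and N7 form a ring of four atoms. The product `C[N:3](N)[NH:7][CH:9]=[C:5]=N` is a triazane and a ketenimine in one open chain: N3 now bears the methyl group, the amino group and N7; N7 bears its hydrogen and C9; and C5 bears two double bonds, one to C9 and one to its imine nitrogen. Geometries from B3LYP-D3(BJ)/def2-SVP; on them electronic energies in the gas phase, barriers from the minimum at the reactant end of the path. From M06-2X/def2-TZVP to ωB97M-V/def2-TZVP this step's barrier goes from 86.4 kcal/mol to 85.4 kcal/mol: by -1.0 kcal/mol. The class's own record, 67 steps computed alike: a median move of -1.4 kcal/mol, eight of ten from -2.2 kcal/mol to -0.8 kcal/mol: this step lies inside that span. For a next step of this class computed alike: add the class's median to the barrier at M06-2X/def2-TZVP and allow for 0.8 kcal/mol: in eight of ten or more of these steps the sum lay that near the barrier at ωB97M-V/def2-TZVP. If nothing is added, this step's barrier at M06-2X/def2-TZVP is 1.0 kcal/mol off the one at ωB97M-V/def2-TZVP; the class's median added gives a sum of 85.0 kcal/mol, 0.4 kcal/mol away: within the allowance. The 67 steps counted include this step.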